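In the furan `Cl[c:1]1o[cH:5][cH:3][cH:7]1` the chlorine sits on C1, a ring carbon bonded to the ring oxygen; C5, on the other side of that oxygen, carries a hydrogen, and C7 and C3 are the two remaining ring carbons, each with a hydrogen. In the alkene `COC(=O)[C:2](F)=[CH2:4]` C2 bears both the fluorine and the methyl ester group, while C4 is an unsubstituted methylene end. The product `COC(=O)[C@@:2]1(F)[C@@:1]2(Cl)O[C@H:5]([CH:3]=[CH:7]2)[CH2:4]1` tells which atoms have joined. C1-C2 forms, which links the chlorine-bearing carbon to the fluorine-bearing carbon, and C5-C4 forms between the hydrogen-bearing furan carbon and the methylene end. Within the furan, C1-C7 drops to a single bond and C3-C5 drops to a single bond, whereas C7-C3 rises to a double bond. In the alkene, C2-C4 drops to a single bond. The ring oxygen stays bonded to C1 and C5 and bridges them in the bicyclic product. At the saddle point the reacting atoms form a ring of six atoms, with the exo arrangement and the ester s-cis.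

The saddle point and the minima on both sides were optimised at B3LYP-D3(BJ)/def2-SVP; the other levels are single points on those structures. Two questions are open. By how much does the barrier differ when the level is exchanged? How high is the barrier at each level? An energy needs its convention: what follows is electronic energy at B3LYP-D3(BJ)/def2-SVP in the gas phase wherever nothing else is named, with each barrier counted from the separated molecules.

The shifts come before the barriers themselves, and the level that shares the name of its functional with the level of the geometry is taken up at the start. For it the calculation finds that in electronic energy in the gas phase, the change from B3LYP-D3(BJ)/def2-SVP to B3LYP/6-31G(d)//B3LYP-D3(BJ)/def2-SVP raises the barrier, counted from the separated molecules, by 9.4 kcal/mol (this shift includes the effect of dropping the dispersion correction). The remaining level differs in both parts of its name, and here, in electronic energy in the gas phase, the change from B3LYP-D3(BJ)/def2-SVP to ωB97X-D/6-311+G(d,p)//B3LYP-D3(BJ)/def2-SVP raises the barrier, counted from the separated molecules, by 5.4 kcal/mol.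

The barriers themselves are set side by side in the same order of levels: keeping the structures of the saddle point and of the minima on both sides as B3LYP-D3(BJ)/def2-SVP gave them, the barrier in electronic energy above the separated molecules in the gas phase is 14.4 kcal/mol at B3LYP-D3(BJ)/def2-SVP, 23.8 kcal/mol at B3LYP/6-31G(d) and 19.8 kcal/mol at ωB97X-D/6-311+G(d,p).

The reaction energies of the addition form a separate matter. The level of the geometry yields a -11.4 kcal/mol reaction energy in electronic energy between the separate, relaxed molecules of the two sides at B3LYP-D3(BJ)/def2-SVP in the gas phase. Next stands a -4.2 kcal/mol reaction energy in electronic energy between the separate, relaxed molecules of the two sides at B3LYP/6-31G(d)//B3LYP-D3(BJ)/def2-SVP in the gas phase. The third value is a -14.4 kcal/mol reaction energy in electronic energy between the separate, relaxed molecules of the two sides at ωB97X-D/6-311+G(d,p)//B3LYP-D3(BJ)/def2-SVP in the gas phase.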